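As drawn in `C[C:5]1=[C:6](c2ccncc2)[CH2:4][C:2](=[O:1])[CH2:8]1>>C[C:5]([C:6](c1ccncc1)=[CH2:4])=[CH2:8].[C-:2]#[O+:1]`, a methyl group sits on C5 and a pyridyl ring, joined through the carbon opposite its nitrogen, sits on C6. The reactant is a cyclic ketone with five ring atoms, and the ring holds one carbon-carbon double bond. That double bond joins the two substituted carbons, C5 and C6. Next to them stand two methylene carbons, each with two hydrogens: C4 is bonded to C6, and C8 is bonded to C5. Both methylene carbons are bonded to the carbonyl carbon C2, which bears O1 and has no substituent of its own. In the reaction the ring opens on both sides of the carbonyl carbon: C4-C2 breaks and C8-C2 breaks, and C2 leaves with O1 as carbon monoxide. C6-C5 drops to a single bond. C4-C6 rises to a double bond, C5-C8 rises to a double bond, and C2-O1 rises to a triple bond. The organic product is an open-chain diene, with C4 and C8 now as its methylene ends.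
A card (the numbers of one class's reactions, counted together) of this reaction's class rests on 32 reactions that we have computed ourselves; each is, as drawn, a cheletropic loss of carbon monoxide from a cyclic ketone to a diene; all of them start from a 3-cyclopentenone with a chloro, methoxycarbonyl, methyl, phenyl or trifluoromethyl group on one double-bond carbon and an aryl or hetaryl group on the other. The card's reactions differ from one another in the group on the other double-bond carbon. Electronic energies throughout, at ωB97M-V/def2-TZVP//B3LYP-D3(BJ)/def2-SVP in the gas phase; barriers are measured from the minimum at the reactant end of the path. Half of the card's barriers lie under 57.3 kcal/mol, half over it; the middle eight tenths reach from 55.0 kcal/mol to 58.1 kcal/mol. As an estimate for a member left out, the median of the others has a mean absolute error of 0.9 kcal/mol; for 81% of the members it lies within two kcal/mol. The card's estimate for this reaction, made without it, comes to 57.3 kcal/mol. This reaction's own calculation finds a barrier of 57.4 kcal/mol. Held against the range that eight in ten of the card's barriers fill, this barrier lies inside it. The estimate came out 0.1 kcal/mol too low, a miss smaller than the card's mean error of 0.9 kcal/mol. For the two breaking bonds the card keeps two counts: one of the shorter and one of the longer in each reaction; at the saddle point, the shorter breaking bond (C4-C2 here): between 2.07 Å and 2.12 Å in eight of ten of the card's reactions, 2.09 Å by the card's estimate, 2.08 Å in the calculation; the longer breaking bond (C8-C2 here): between 2.13 Å and 2.19 Å in eight of ten of the card's reactions, 2.16 Å by the card's estimate, 2.16 Å in the calculation.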